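Student: How high is the climb when the dimethylamino nitrogen of `[H]/N=C(\N=C/C)N(C)C` closes onto the imine carbon, and what does the saddle point look like?

Tutor: Let me begin with somebody who saw only the drawn structures and had to guess. The forecaster thought at once of a lone pair on the amino nitrogen reaching for the imine carbon. It reasoned that this lone pair should be tied up with the neighbouring π system and would be hard to mobilise. The forecaster judged that the imine carbon should be a reluctant partner, carrying only a methyl group. It reasoned that the small ring would force a poor angle of approach. From these points the forecaster expected a demanding climb. The forecaster also argued that a product with separated charges, with no surroundings to steady them, should lie high above the starting material. It inferred that the transition state would therefore be late. On the same reasoning the new bond was expected to be close to its final length at the saddle point.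

Now look at the structures yourself. In the labelled reaction `[H]/N=[C:5](\[N:2]=[CH:7]/C)[N:6](C)C>>[H]/N=[C:5]1\[N-:2][C@H:7](C)[N+:6]1(C)C` the atoms C5, N2, C7 and N6 end up as a ring of four atoms. N6-C7 forms, and that is the only bond that is new in the drawing. In the product `[H]/N=[C:5]1\[N-:2][C@H:7](C)[N+:6]1(C)C` N6 bears a formal positive charge and four carbon neighbours, while N2 bears a formal negative charge.

What does the calculation make of the path? Along the path the bonds change in one stage. The saddle point carries a single imaginary frequency of 445i cm-1. The calculation gives an N6-C7 distance of 2.00 Å at the transition state, against an N6-C7 distance of 1.56 Å at the product end of the path.

To ask how far the bonds have changed we need a convention: the bond orders are of Wiberg's kind, in the IAO basis and the charges are IAO charges, at B3LYP-D3(BJ)/def2-SVP. With that, the calculation gives a bond order of 0.46 for N6-C7 at the transition state, and N6-C7 has made 53% of its change in bond order. The other ring bonds can be read in the same way. The calculation finds a bond order of 0.86 for N6-C5 and a bond order of 1.34 for C7-N2. The fourth edge of the ring shows a bond order of 1.29 for C5-N2.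

The charges on the two atoms that join are worth a look as well. The calculation puts N6 with a charge of -0.17 e at the reactant end of the path and C7 with a charge of 0.06 e. At the saddle point it has N6 with a charge of -0.14 e at the transition state and C7 with a charge of 0.19 e.

Now the energies, and again a convention comes ahead of them: the level is ωB97M-V/def2-TZVP//B3LYP-D3(BJ)/def2-SVP in the gas phase and the energies are given in electronic energy, unless something else is named; a barrier is counted from the minimum at the reactant end of the path. The calculation gives a 43.0 kcal/mol barrier in electronic energy above the minimum at the reactant end of the path at ωB97M-V/def2-TZVP//B3LYP-D3(BJ)/def2-SVP in the gas phase. For the product side it gives a reaction energy of 27.7 kcal/mol in electronic energy between the minima at the two ends of the path at ωB97M-V/def2-TZVP//B3LYP-D3(BJ)/def2-SVP in the gas phase.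

That leaves the guesses, taken one at a time. On the climb, the blind forecast of 36.0 kcal/mol for the barrier in electronic energy above the minimum at the reactant end of the path at ωB97M-V/def2-TZVP//B3LYP-D3(BJ)/def2-SVP in the gas phase came out 7.0 kcal/mol too low. On the look of the saddle point, the blind forecast that the transition state would be late does not hold: the transition state is central. On the new bond, the blind forecast of 1.80 Å for N6-C7 at the transition state came out 0.20 Å too short.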